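Which bonds form and which break? `O1[C@H]2[C@@H]3[C@H]2[C@@H:7]([O:12]3)[CH2:11]1>>O1[C@H]2[C@@H]3[C@H]2[CH2:7][C@H:11]1[O:12]3` is the first reaction, and I read it atom by atom. The reactant `O1[C@H]2[C@@H]3[C@H]2[C@@H:7]([O:12]3)[CH2:11]1` has five carbons and two oxygens. Three unlabelled carbons make a cyclopropane. One of them carries the unlabelled ring oxygen. One carries O12. The remaining one is joined to C7. C7 holds O12 on one side and C11 on the other. C11 is a methylene group, and H11 is one of its two hydrogens. C11 also holds the unlabelled oxygen. I count the rings. O12, C7 and two cyclopropane carbons close a ring of four. The unlabelled oxygen, C11, C7 and two cyclopropane carbons close a ring of five. That is the frame.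

Now the changes. C11-H11 breaks. C7-H11 forms. The hydrogen moves from one carbon to its neighbour. O12-C7 breaks. C11-O12 forms. The oxygen moves the opposite way along the same carbon-carbon bond. Two bonds break and two bonds form. I call it the swap. At the transition state the reacting atoms C7, C11, H11 and O12 form a ring of four atoms. In the product `O1[C@H]2[C@@H]3[C@H]2[CH2:7][C@H:11]1[O:12]3` the methylene group is C7. C11 now bears one hydrogen and two oxygens, O12 and the unlabelled one. The cyclopropane is untouched. O12, C11, C7 and two cyclopropane carbons now close a ring of five. Settled.

`C[C:2]1=[C:6](C)CN[CH:9]=[N:10]1>>C[C:2]1=[N:10][CH:9]2NC[C:6]21C` is the second reaction. The reactant `C[C:2]1=[C:6](C)CN[CH:9]=[N:10]1` is a single ring of six: C2, C6, a methylene group, a nitrogen with one hydrogen, C9 and N10. C2 and C6 share a double bond, and each bears a methyl group. C9 and N10 share the other double bond, and C9 bears one hydrogen. C2 is joined to N10 by a single bond. The two double bonds are neighbours.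

The changes again. C6-C9 forms. It is the only bond that forms, and my list of breaking bonds is empty. C2-C6 drops to a single bond. C2-N10 rises to a double bond. C9-N10 drops to a single bond. At the transition state the reacting atoms C2, C6, C9 and N10 form a ring of four atoms. I call it the ring closure. The product `C[C:2]1=[N:10][CH:9]2NC[C:6]21C` has two rings of four that share the bond between C6 and C9. One ring holds C2, N10, C9 and C6. The other holds C9, the nitrogen with its hydrogen, the methylene group and C6. C6 now has four carbon neighbours. Settled too.

Now I hold the two drawings side by side. Alike: each keeps every atom it started with. Each has four reacting atoms. Unlike: the first reaction has two oxygens, and every bond in it is drawn single. The second reaction has two nitrogens, two double bonds at the start and one at the end. The first reaction goes from three rings to three rings and opens its ring of four. The second reaction goes from one ring to two and builds two rings of four. The first reaction moves two atoms from one carbon to the next. The second reaction ties two ring atoms across the ring and shifts its double bonds. There are other differences too, and I leave them standing.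

Sorted by what moves and by what goes in and comes out, one or more of the bonds that form or break in the first reaction end at a hydrogen atom, in the second reaction none does; both start from one molecule and end as one.

Each barrier is counted from the minimum at the reactant end of the path; all stand at ωB97M-V/def2-TZVP on geometries from B3LYP-D3(BJ)/def2-SVP in the gas phase. A frequency calculation at B3LYP-D3(BJ)/def2-SVP gives the zero-point and thermal terms; the temperature is 298.15 K. The first reaction's barrier in kcal/mol: electronic energy 66.3; with zero-point energy 61.0; enthalpy 61.4; free energy (harmonic, 1 atm) 60.8; free energy (low modes after Grimme, 1 M) 60.8. The barrier of the second reaction, kind by kind, in kcal/mol: 65.0 (electronic energy), 63.0 (with zero-point energy), 62.7 (enthalpy), 63.7 (free energy, harmonic, 1 atm), 63.4 (free energy, low modes after Grimme, 1 M). Moving the standard state from 1 atm to 1 M leaves both free-energy barriers as they are: in each reaction one species goes in and one saddle point comes out. The low modes' treatment after Grimme moves the first reaction's barrier by 0.0 and the second's by -0.3 kcal/mol in the last step, apart from the standard state.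

With the hydrogen-oxygen swap set beside the ring closure, in electronic energy the first reaction's barrier is the higher by 1.3 kcal/mol; in free energy (low modes after Grimme, 1 M) the second reaction's is, by 2.6 kcal/mol: the order has turned round. Next I place the swap among its computed relatives: among the 830 reactions from one molecule, where a hydrogen goes from carbon to carbon, the zero-point step has a median of -3.7 and its first and last tenth at -5.2 and -2.7 kcal/mol: the first reaction's, -5.3 kcal/mol, lies below the first. The ring closure gets a family of its own: among the 2,894 reactions from one molecule with no hydrogen among the atoms whose bonds form or break, whose changing bonds close a ring of four, the zero-point step has a median of -1.9 and its first and last tenth at -3.3 and -0.8 kcal/mol: the second reaction's, -2.0 kcal/mol, lies between these two tenths. Side by side in the calculation, zero-point energy shifts the first reaction's barrier by -5.3 and the second reaction's by -2.0 kcal/mol; 3.3 kcal/mol lies between the two steps, and the lower one is the first reaction's. Counting the bonds to hydrogen off the two drawings leads on: the first reaction has six modes above 2,500 cm-1 in the reactant and five at the saddle point; the second has ten and ten; in both the first count equals the number of bonds to hydrogen atoms. With C11-H11 on my list of breaking bonds, of the two zero-point steps the modes above 2,500 cm-1 give -4.2 in the first reaction and +0.2 kcal/mol in the second, 4.4 kcal/mol apart, the lower in the first reaction; all other modes together give -1.1 in the first and -2.2 kcal/mol in the second. Across pairs built like mine, the zero-point step is the lower where a hydrogen is among the atoms whose bonds form or break, as in 79 of 100 pairs of this kind. In the first reaction the bond to hydrogen that is being broken has lost its stiff stretch at the saddle point: that motion has become the way over the barrier; half a quantum of a stretch near 3,000 cm-1, some 4 kcal/mol, is no longer there to be paid.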